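`[CH:4]#[CH:7].c1cncc([S:3][OH:6])c1>>c1cncc([S@:3]([CH:7]=[CH2:4])=[O:6])c1`

`[CH:4]#[CH:7].COC(=O)C[S:3][OH:6]>>COC(=O)C[S@:3]([CH:7]=[CH2:4])=[O:6]`

As drawn, from left to right, either reaction is a syn addition of a sulfenic acid to an alkyne over five centres, giving the vinyl sulfoxide.

The single change between the two structures is the group on S3: in the 3-pyridyl member, a pyridine ring whose sulfur-bearing carbon is separated from the ring nitrogen by one ring carbon; in the (methoxycarbonyl)methyl member, a methylene carbon that carries a methyl ester group. This group sits directly on S3, an atom that gains a bond in the reaction, and none of the group's own bonds stands among those drawn as changing. Everything else is common to both members. One molecule is ethyne, with carbons C4 and C7. The other is the sulfenic acid, in which S3 is bound to O6 and O6 to H6. Among the five centres S3, O6, H6, C4 and C7, the bonds C4-H6 and C7-S3 form and O6-H6 breaks. C4-C7, a triple bond as drawn in ethyne, is a double bond as drawn in the product, and the sulfur-oxygen bond, single as drawn in the acid, is double as drawn there. The products are vinyl sulfoxides: S3 bears O6, the vinyl carbon C7 and the unchanged group, and C4 is the terminal methylene carbon, holding the former H6.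

For either member a barrier is the height above the separated molecules; which barrier is the lower is said only for gaps over 1.0 kcal/mol; all barriers here are electronic energies in the gas phase; the geometries come from B3LYP-D3(BJ)/def2-SVP for both levels. The 3-pyridyl member comes to a barrier of 13.1 kcal/mol at B3LYP/def2-SVP, the (methoxycarbonyl)methyl member to one of 16.2 kcal/mol: the two lie 3.1 kcal/mol apart, and the 3-pyridyl member has the lower barrier. The 3-pyridyl member's barrier stands at 8.1 kcal/mol and the (methoxycarbonyl)methyl member's at 10.2 kcal/mol at B3LYP-D3(BJ)/def2-SVP: the 3-pyridyl member has the lower barrier, by 2.1 kcal/mol. From B3LYP/def2-SVP to B3LYP-D3(BJ)/def2-SVP the 3-pyridyl member's barrier moves by -5.0 kcal/mol and the (methoxycarbonyl)methyl member's by -6.0 kcal/mol; the gap between the two, counted as the (methoxycarbonyl)methyl member's barrier less the 3-pyridyl member's, changes from +3.1 kcal/mol to +2.1 kcal/mol, by 1.0 kcal/mol. Across 274 counted pairs of 197 reactions in this class, the same change of level moves a barrier by 6.4 kcal/mol in the median and a pair's gap by 0.5 kcal/mol, sizes without sign; eight of ten gaps move by 1.0 kcal/mol or less; 125 of the pairs have a gap that is called at B3LYP/def2-SVP: at B3LYP-D3(BJ)/def2-SVP the order is kept in 93 of these, turned round in 1 and too close to call in 31; this pair is one of those counted. Should a further pair of this class come up, the gap at B3LYP/def2-SVP stands for the gap at B3LYP-D3(BJ)/def2-SVP, give or take 1.0 kcal/mol in eight cases of ten; a barrier by itself moves by 6.4 kcal/mol in the median, at least twice as far as a gap (0.5 kcal/mol); the 1.0 kcal/mol comes from the spread of the gaps' moves and says nothing of the error of either level. The gap of this pair moves by 1.0 kcal/mol, which lies within the 1.0 kcal/mol that covers eight cases of ten; the 3-pyridyl member has the lower barrier at B3LYP/def2-SVP and at B3LYP-D3(BJ)/def2-SVP alike: the order holds.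

How often such an estimate holds was counted on some computed cases of the class; for further cases it may hold less often.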